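The bonds to be made in `COC(=O)c1cccc([C:2]#[N+:8][S-:9])c1.C[CH:5]=[CH2:7]>>COC(=O)c1cccc([C:2]2=[N:8][S:9][CH2:7][C@@H:5]2C)c1` are C2-C5 and S9-C7; in the same step C2-N8 drops to a double bond and C5-C7 drops to a single bond. One partner, `COC(=O)c1cccc([C:2]#[N+:8][S-:9])c1`, is a nitrile sulfide: an aryl ring carries a methyl ester group and, meta to it, the three-atom chain C2, N8, S9. C2 is triple-bonded to N8, N8 bears a formal positive charge, and S9, at the end of the chain, bears a formal negative charge. The other partner, `[CH2:7]=[CH:5]C`, is propene: C5 carries the methyl group, C7 is the methylene end, and the two share a double bond. C2 and S9 are the two ends of the chain, so each end takes one carbon of the double bond and the chain closes onto the alkene. Reading the labels across the arrow, C2 bonds to the methyl-bearing carbon C5, and S9 bonds to the methylene end C7. The nitrogen takes no new neighbour, and the nitrogen-sulfur bond is drawn single on both sides of the arrow. The bookkeeping balances: each of the two new single bonds is paid for by one bond order given up, one at C2-N8 and one at C5-C7. No hydrogen moves, and the product `COC(=O)c1cccc([C:2]2=[N:8][S:9][CH2:7][C@@H:5]2C)c1` holds every atom of both partners. It is drawn with no formal charges. In it, N8 has a double bond to C2 and a single bond to sulfur, and S9 has two single bonds, one to nitrogen and one to C7. The product holds a five-membered ring of one sulfur, one nitrogen and three carbons. The methyl group stays on C5, a stereocentre as drawn. The ester group and the aryl ring carry no changing bond and come through the step as drawn. How high is the barrier to this one step? No structure was relaxed in a solvent: each number there rests on single points at the gas-phase geometries and is set against the gas phase; energies are electronic, at B3LYP-D3(BJ)/def2-SVP, the barrier counted from the complex of the two partners; 0.5 kcal/mol or less counts as about the same. For this cycloaddition the calculation gives a barrier of 13.5 kcal/mol in the gas phase. The conductor-like model raises the barrier by 1.1 kcal/mol in acetonitrile and raises it by 0.5 kcal/mol in toluene: the second counts as about the same as in the gas phase. SMD raises the barrier by 1.1 kcal/mol in acetonitrile and raises it by 0.7 kcal/mol in toluene. Which of the two continuum models is used, the conductor-like one or SMD, moves the barrier by no more than 0.5 kcal/mol for either solvent. Charges are IAO charges. The labelled atoms are C2, the carbon on the aryl ring, N8 and S9, the nitrogen and sulfur of the chain, and C5 and C7, the two alkene carbons of propene; at them C2-C5 and S9-C7 form, C2-N8 drops to a double bond and C5-C7 drops to a single bond. Signs aside, the labelled atoms bear about as much charge at the transition state as at the reactant end of the path. Take 100 steps computed alike whose labelled atoms bear about as much charge, signs aside, at the transition state: acetonitrile in the conductor-like model lowers the barrier in 46 of them, leaves it about the same in 36 and raises it in 18; this step is among the 18 with the higher barrier; in SMD acetonitrile raises this step's barrier.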